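The first thought on seeing the structures would settle on the chain of three heavy atoms to the left of the arrow and on the alkene drawn beside it. The step as drawn is `[CH2:1]=[NH+:8][CH2-:9].C[C:7](C(F)F)=[CH2:6]>>C[C@:7]1(C(F)F)[CH2:9][NH:8][CH2:1][CH2:6]1`. As drawn, from left to right, this step is a 1,3-dipolar cycloaddition of an azomethine ylide to an alkene. Partner A is `[CH2:1]=[NH+:8][CH2-:9]`, which bears C1, N8 and C9, and partner B is `[CH2:6]=[C:7](C)C(F)F`, which bears C6 and C7. In partner A the nitrogen N8 carries a formal positive charge, C9 carries a formal negative charge, and C1 is joined to N8 by a double bond. In partner B, C6 is a bare methylene end, while C7 bears a methyl group and a difluoromethyl group. The bonds C1-C6 and C9-C7 must form. C1-N8 drops to a single bond, and so does C6-C7. The ring of the product has five members: N8, C1, C6, C7 and C9.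

The forecaster reasoned that an unsubstituted partner A should be very electron rich. The forecaster judged that the difluoromethyl group should draw modestly on the double bond of partner B, and it concluded that the electronic matching should be good. From these structures one would expect a low intrinsic barrier. The forecaster assumed that ordering the two molecules into the cyclic geometry would carry an entropic cost on top of that. The forecaster argued that the two forming bonds should differ. C6 would offer a bare methylene end, whereas C7 would become a quaternary centre. The forecaster reasoned that a growing partial negative charge on C7 would find only mild support in the fluorinated group, and it expected C9-C7 to stay clearly longer than C1-C6 at the transition state. Two sigma bonds and a ring would be built, so the forecaster inferred a strongly exothermic step. The forecaster concluded that the transition state should lie early, with both new bonds still long.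

What does the optimised saddle point look like? It has a single imaginary frequency of 203i cm-1. Of the stretching of the two forming bonds in the imaginary mode, C1-C6 makes up 55%, and of the stretching of the two forming bonds in the imaginary mode, C9-C7 makes up 45%. How far apart do the reacting carbons stand at this point? At the methylene end the calculation finds a C1-C6 distance of 2.53 Å at the transition state. On this distance, the forecast of 2.20 Å for C1-C6 came out 0.33 Å too short. The contact at the carbon bearing the methyl group has a C9-C7 distance of 2.58 Å. The forecast of 2.50 Å for C9-C7 came out 0.08 Å too short, which counts as a hit. In the product the same bonds stand at a C1-C6 distance of 1.55 Å at the product end of the path and a C9-C7 distance of 1.57 Å.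

Next comes the bonding itself. Bond orders are Wiberg bond orders in the IAO basis and charges are IAO charges, at B3LYP-D3(BJ)/def2-SVP. The new bonds reach a bond order of 0.22 for C1-C6 at the transition state and a bond order of 0.18 for C9-C7. The bonds of the three-atom chain and of the alkene stand at a bond order of 1.38 for C1-N8, a bond order of 1.36 for N8-C9 and a bond order of 1.68 for C6-C7. Expressed as progress, C1-C6 has made 22% of its change in bond order, and C9-C7 has made 19% of its change in bond order. The two forming bonds have made 20% of their change in bond order on average, and the saddle point has a synchronicity of 0.92 at the transition state. C1-C6 and C9-C7 are about equally far along at the transition state. As for the place of this saddle point on the path, the blind forecast that the transition state would be early holds: this is an early transition state.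

Which way does charge pass between the two molecules? Partner A has the HOMO of partner A at -4.3 eV at B3LYP-D3(BJ)/def2-SVP and the LUMO of partner A at 0.1 eV at B3LYP-D3(BJ)/def2-SVP. Partner B has the HOMO of partner B at -7.5 eV at B3LYP-D3(BJ)/def2-SVP and the LUMO of partner B at -0.3 eV at B3LYP-D3(BJ)/def2-SVP. The gap from the HOMO of partner A to the LUMO of partner B at B3LYP-D3(BJ)/def2-SVP, 4.1 eV, is smaller than the gap from the HOMO of partner B to the LUMO of partner A at B3LYP-D3(BJ)/def2-SVP, 7.6 eV. At the saddle point, partner A has given up 0.15 e of charge at the transition state, and partner B has taken up 0.15 e of charge at the transition state. Atom by atom, the doubly bonded end of partner A shows a charge of -0.36 e on C1 at the reactant end of the path, followed by a charge of -0.29 e on C1 at the transition state. Its other end shows a charge of -0.39 e on C9 at the reactant end of the path, followed by a charge of -0.32 e on C9 at the transition state. The methylene end of partner B shows a charge of -0.28 e on C6 at the reactant end of the path, followed by a charge of -0.30 e on C6 at the transition state.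

How much energy is at stake? The setting, unless another is named: free energy (low modes after Grimme, 1 M), ωB97M-V/def2-TZVP//B3LYP-D3(BJ)/def2-SVP, the gas phase, with a barrier measured from the complex of the two partners. Over the whole step the calculation gives a reaction energy of -62.4 kcal/mol in free energy (low modes after Grimme, 1 M) between the minima at the two ends of the path at ωB97M-V/def2-TZVP//B3LYP-D3(BJ)/def2-SVP in the gas phase. The climb to the saddle point comes next. With the saddle point and the minima on both sides kept as optimised at B3LYP-D3(BJ)/def2-SVP, the barrier in free energy (low modes after Grimme, 1 M) above the complex of the two partners in the gas phase comes to 4.1 kcal/mol at B3LYP-D3(BJ)/def2-SVP, 3.4 kcal/mol at M06-2X/6-31G(d), 3.0 kcal/mol at PBE0-D3(BJ)/def2-SVP, 5.1 kcal/mol at ωB97X-D/def2-SVP and 4.4 kcal/mol at ωB97M-V/def2-TZVP. The blind forecast of 12.0 kcal/mol for the barrier in free energy (low modes after Grimme, 1 M) above the complex of the two partners at ωB97M-V/def2-TZVP//B3LYP-D3(BJ)/def2-SVP in the gas phase came out 7.6 kcal/mol too high.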